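Start with what you can read off the drawing, and look first at the groups on and next to the reacting atoms: `C[Se@:7](=[O:3])[CH2:6][CH2:4]c1ccccn1>>C[Se:7][OH:3].c1ccc([CH:4]=[CH2:6])nc1`. As drawn, from left to right, this step is a selenoxide syn elimination. What sits on selenium? Se7 carries a methyl group, the doubly bonded O3 and the methylene carbon C6, and the drawing gives Se7 a defined configuration. What sits next to it? C6 is joined to C4, a methylene carbon with H4 as one of its hydrogens, and C4 bears a pyridine ring through the ring carbon next to the nitrogen. Which bonds change? H4 passes from C4 to O3: the H4-C4 bond breaks and the H4-O3 bond forms. The C6-Se7 bond breaks as well. The C4-C6 bond rises to a double bond, and the Se7-O3 bond drops to a single bond. What comes out? You get two molecules: a pyridine ring bearing a vinyl group made of C4 and C6, and a small molecule in which Se7 carries the methyl group and a hydroxyl group made of O3 and the former H4. At the saddle point the reacting atoms form a ring of five atoms. The structures are the gas-phase ones throughout, and a solvent model is laid on them in single-point calculations; barriers are heights above the reactant at its lowest located minimum; the barriers told here are electronic energies, all at B3LYP-D3(BJ)/def2-SVP. This step has a barrier of 15.5 kcal/mol in the gas phase and one of 16.8 kcal/mol in a conductor-like polarizable continuum model of toluene; the shift with the change of medium is +1.3 kcal/mol. With 134 steps of this class counted, the barrier shifts by a median of +1.1 kcal/mol, in eight of ten steps by +0.4 kcal/mol to +1.5 kcal/mol; this step belongs to those counted and lies within that span. Turning to a further step of this class, the barrier in the gas phase plus 1.1 kcal/mol serves as the estimate of the one in the conductor-like model of toluene, in most cases within 0.7 kcal/mol, the farthest that the span runs from its median; what the margin covers is the shift's spread among the counted steps, not a model's error; the margin of this class is larger than half of its median shift (0.7 kcal/mol against 1.1 kcal/mol): in eight of ten counted steps the barrier shifts the same way, by +0.4 kcal/mol at one end and +1.5 kcal/mol at the other. On the present step 15.5 kcal/mol plus 1.1 kcal/mol comes out at 16.6 kcal/mol; the calculation in the conductor-like model of toluene gives 16.8 kcal/mol, a distance of 0.2 kcal/mol, inside the margin; had nothing been added, 1.3 kcal/mol would lie between the two.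

How often such an estimate holds was counted on some computed cases of the class; for further cases it may hold less often.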